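`C[N:3]([CH:5]=[O:1])[SiH:4](C)C>>C/[N:3]=[CH:5]/[O:1][SiH:4](C)C`

`C[N:3]([C:5](c1ccco1)=[O:1])[SiH:4](C)C>>C/[N:3]=[C:5](\c1ccco1)[O:1][SiH:4](C)C`

The two reactions drawn here belong to one class: read from left to right, each is a 1,3-shift of a silyl group from nitrogen to oxygen.

The hydrogen member and the 2-furyl member share one reacting framework: N3 carries a methyl group, a dimethylsilyl group attached through Si4, and the carbonyl carbon C5, which is double-bonded to O1. Si4 bears two methyl groups and one hydrogen atom. Each reactant is an amide with silicon on its nitrogen; in the hydrogen member this amide is a formamide. In both reactions, Si4-O1 forms and Si4-N3 breaks in the same step, while N3-C5 rises to a double bond and C5-O1 drops to a single bond. The one group that differs stands on C5: a hydrogen atom in the hydrogen member and a 2-furyl group in the 2-furyl member. The 2-furyl group is a five-membered ring of four carbon atoms and one oxygen atom. Its point of attachment is the ring carbon next to the ring oxygen. C5 stands between N3 and O1, and both of its bonds to these atoms change order, so the varied group sits directly on a reacting atom. Each product is a silyl imidate, with the methyl group still on N3 and the dimethylsilyl group on O1.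

The geometries come from the gas phase for both media; the numbers compared are electronic energies at B3LYP-D3(BJ)/def2-SVP; a barrier means, for both members, the height above the reactant at its lowest located minimum; gaps of 1.0 kcal/mol or less are left uncalled.

The hydrogen member's barrier stands at 20.0 kcal/mol and the 2-furyl member's at 15.7 kcal/mol in the gas phase: the 2-furyl member has the lower barrier, by 4.3 kcal/mol.

In a conductor-like polarizable continuum model of toluene, the hydrogen member has a barrier of 19.9 kcal/mol and the 2-furyl member one of 15.5 kcal/mol: the two lie 4.4 kcal/mol apart, and the 2-furyl member has the lower barrier.

With the change of medium the hydrogen member's barrier moves by -0.1 kcal/mol and the 2-furyl member's by -0.2 kcal/mol; the 2-furyl member's barrier less the hydrogen member's makes a gap of -4.3 kcal/mol before the change and of -4.4 kcal/mol after, a move of 0.1 kcal/mol.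

With 244 pairs of 171 reactions of this class counted, the same change of medium moves a barrier by 0.4 kcal/mol in the median and a pair's gap by 0.1 kcal/mol, sizes without sign; eight of ten gaps move by 0.3 kcal/mol or less; counted over the 162 pairs whose gap is called in the gas phase: the same order in the conductor-like model of toluene in 155, the other order in none, too close to call in 7; the count takes in this pair too.

When a further pair of the class is taken up, the gap in the conductor-like model of toluene is usually found within 0.3 kcal/mol of the gap in the gas phase; against a gap's 0.1 kcal/mol, a barrier's own median move is 0.4 kcal/mol: twice as much or more; how true the continuum model is lies outside these numbers.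

Worked on this pair: a move of 0.1 kcal/mol, within the allowance of 0.3 kcal/mol; and the order stands: the lower barrier is the 2-furyl member's in the gas phase and in the conductor-like model of toluene.

How often such an estimate holds was counted on some computed cases of the class; for further cases it may hold less often.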